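The drawing comes first: `COC(=O)c1ccc(-[n:3]2[n:7][c:6](C)[o:2][c:1]2=O)cc1>>COC(=O)c1ccc([N-:3][N+:7]#[C:6]C)cc1.O=[C:1]=[O:2]`. The reactant holds a five-membered ring with two nitrogens, one ring oxygen and two carbons. C1 carries the carbonyl oxygen and sits between O2 and N3. C6 carries a methyl group, and N7 links C6 to N3. N3 carries the benzene ring, and a methyl ester group stands across that ring from it. Two ring bonds must break, C6-O2 and N3-C1, so the ring opens and C1 leaves with O2. C1-O2 rises to a double bond, and C6-N7 to a triple bond. The remaining chain runs from the methyl carbon through C6 and N7 to N3, with a formal plus on N7 and a formal minus on N3.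

The step drawn here, read from left to right, is a loss of carbon dioxide from a 1,3,4-oxadiazol-2(3H)-one to a nitrile imine.

How high is the saddle point on the way there? Which of several possible figures is being quoted, and from what zero? Where does the step end? Before I trust a barrier, I want to know what was counted.

Unless something else is named, an energy here is an electronic energy at ωB97M-V/def2-TZVP on geometries from B3LYP-D3(BJ)/def2-SVP in the gas phase, and a barrier is counted from the reactant at its lowest located minimum. The plain starting figure for this ring is a barrier of 59.2 kcal/mol in electronic energy above the reactant at its lowest located minimum at ωB97M-V/def2-TZVP//B3LYP-D3(BJ)/def2-SVP in the gas phase.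

The corrections now come one at a time. The first entry for the ring is a barrier of 55.5 kcal/mol in electronic energy with zero-point energy above the reactant at its lowest located minimum at ωB97M-V/def2-TZVP//B3LYP-D3(BJ)/def2-SVP in the gas phase. Next in line for the same saddle point stands a barrier of 56.5 kcal/mol in enthalpy above the reactant at its lowest located minimum at ωB97M-V/def2-TZVP//B3LYP-D3(BJ)/def2-SVP in the gas phase. The calculation then places the ring opening at a barrier of 53.5 kcal/mol in free energy (harmonic, 1 atm) above the reactant at its lowest located minimum at ωB97M-V/def2-TZVP//B3LYP-D3(BJ)/def2-SVP in the gas phase. The soft vibrations get their own handling in a barrier of 54.2 kcal/mol in free energy (low modes after Grimme, 1 atm) above the reactant at its lowest located minimum at ωB97M-V/def2-TZVP//B3LYP-D3(BJ)/def2-SVP in the gas phase.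

One choice remains. A standard state is the fixed pressure or concentration of each species to which a free energy is referred. With that reference changed, the ring opening comes to a barrier of 53.5 kcal/mol in free energy (harmonic, 1 M) above the reactant at its lowest located minimum at ωB97M-V/def2-TZVP//B3LYP-D3(BJ)/def2-SVP in the gas phase. The same change on the other treatment of the vibrations leaves a barrier of 54.2 kcal/mol in free energy (low modes after Grimme, 1 M) above the reactant at its lowest located minimum at ωB97M-V/def2-TZVP//B3LYP-D3(BJ)/def2-SVP in the gas phase.

From where is all this counted? The reactant here is one molecule. The path itself also starts from a minimum, and the climb from it is a barrier of 59.2 kcal/mol in electronic energy above the minimum at the reactant end of the path at ωB97M-V/def2-TZVP//B3LYP-D3(BJ)/def2-SVP in the gas phase.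

Where does the step lead? The products are `CC#[N+][N-]c1ccc(C(=O)OC)cc1` and `O=C=O`.

The step has a reaction energy in electronic energy between the minima at the two ends of the path at ωB97M-V/def2-TZVP//B3LYP-D3(BJ)/def2-SVP in the gas phase that comes to 42.9 kcal/mol.

The path shows a reaction energy in electronic energy between the minima at the two ends of the path at B3LYP-D3(BJ)/def2-SVP in the gas phase that comes to 37.1 kcal/mol.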